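`c1ccc([C:6]#[N+:7][CH2-:9])cc1.COC(=O)OC[C:2]#[CH:1]>>COC(=O)OC[C:2]1=[CH:1][C:6](c2ccccc2)=[N:7][CH2:9]1`

`c1ccc([C:6]#[N+:7][CH2-:9])cc1.FC(F)(F)C[C:2]#[CH:1]>>FC(F)(F)C[C:2]1=[CH:1][C:6](c2ccccc2)=[N:7][CH2:9]1`

The two reactions shown share their class: either one, taken from left to right as drawn, is a 1,3-dipolar cycloaddition of a nitrile ylide to an alkyne.

Both members start from the same nitrile ylide, `c1ccc([C:6]#[N+:7][CH2-:9])cc1`: a phenyl ring on C6, C6 triply bonded to a positively charged N7, and N7 bonded to the methylene end C9, which carries the negative charge. The second molecule on the left-hand side is in both cases a terminal alkyne, with a hydrogen on C1 and a triple bond between C1 and C2. The methoxycarbonyloxy member has `COC(=O)OC[C:2]#[CH:1]` in that place, and the trifluoromethyl member has `FC(F)(F)C[C:2]#[CH:1]`.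

The right-hand side of each reaction is one molecule, built on a five-membered ring. Going round that ring, the atoms are C1, C2, C9, N7 and C6. The right-hand side has two bonds that the left-hand side lacks: C6-C1 and C9-C2. No drawn bond is gone outright. The C1-C2 triple bond is a double bond on the right, the carbon-nitrogen triple bond is a carbon-nitrogen double bond, and the two formal charges are gone.

The one group that changes stands on the methylene carbon attached to C2: a methoxycarbonyloxy group, joined through oxygen, in one member, and a trifluoromethyl group, joined through carbon, in the other. On both sides of the reaction that group sits one carbon away from C2. On the left-hand side the methylene carbon stands beside the alkyne, and on the right-hand side it stands outside the ring, on ring atom C2.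

Which member has the lower, that is the more negative, reaction energy is said only for differences above 1.0 kcal/mol; the four reaction energies are computed at B3LYP-D3(BJ)/def2-SVP for the gas phase; neither kind of energy has structures of its own: structures and harmonic frequencies are those of B3LYP-D3(BJ)/def2-SVP; either member's reaction energy is a difference between the separate, relaxed molecules of the two sides: right-hand side less left-hand side; free energy is meant at 298.15 K, with each molecule as an ideal gas at 1 atm; a product that is one molecule has less free motion than the two reactants had, and only the free energy counts that loss of entropy.

The methoxycarbonyloxy member has a reaction energy of -96.7 kcal/mol in electronic energy, the trifluoromethyl member one of -95.6 kcal/mol: a difference of 1.1 kcal/mol, and the methoxycarbonyloxy member lies lower.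

In free energy the reaction energy of the methoxycarbonyloxy member is -77.2 kcal/mol and that of the trifluoromethyl member -76.3 kcal/mol; with a difference of 0.9 kcal/mol no lower member is named.

Subtracting the methoxycarbonyloxy member's reaction energy from the trifluoromethyl member's gives the energy of a formal exchange: the trifluoromethyl member's reaction forwards, the methoxycarbonyloxy member's backwards.

The methoxycarbonyloxy member's reaction energy shifts by +19.5 kcal/mol between electronic energy and free energy; the trifluoromethyl member's shifts by +19.3 kcal/mol; that takes the difference from +1.1 kcal/mol to +0.9 kcal/mol: a change of 0.2 kcal/mol.

The count for this class covers 330 pairs built from 305 reactions: this change of the kind of energy shifts a reaction energy by 19.2 kcal/mol and the difference within a pair by 0.4 kcal/mol, median sizes; in eight pairs out of ten the difference changes by at most 0.8 kcal/mol; for the 193 pairs that can be ranked in electronic energy, the ranking in free energy is the same in 169, reversed in none and too close to call in 24; this pair is one of the pairs counted for the class.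

Looking ahead to the next pair of this class, the difference in electronic energy is kept as the estimate in free energy, with 0.8 kcal/mol either way covering eight cases out of ten; of the 193 ranked pairs the ranking survives in 169; one reaction energy alone shifts by 19.2 kcal/mol in the median, at least double the 0.4 kcal/mol of a difference; the 0.8 kcal/mol reflects how the differences scatter, not how accurate the harmonic treatment is.

Held against that rule, this pair's difference changes by 0.2 kcal/mol, within the rule's 0.8 kcal/mol; in electronic energy the lower reaction energy belongs to the methoxycarbonyloxy member; in free energy the call is too close.

How often such an estimate holds was counted on some computed cases of the class; for further cases it may hold less often.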